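Take nothing on trust, and begin with what the drawing itself shows. The step as drawn is `COC(=O)c1cc[c:7]([O:5][C:6](SC)=[S:9])cc1>>COC(=O)c1cc[c:7]([S:9][C:6](SC)=[O:5])cc1`. On the left, C7 is a carbon of a benzene ring, and the ring carbon across from C7 carries the methyl ester group. O5 sits on C7 and bridges to C6. C6 carries O5 by a single bond, a methylthio group by a single bond, and S9 by a double bond. On the left, C7 reaches S9 only through O5 and C6. On the right, the ring and the ester group are drawn as before, C7 carries S9, and S9 bridges to C6. C6 keeps its methylthio group and carries O5 by a double bond. C7-S9 forms and C7-O5 breaks. O5-C6 rises to a double bond, and C6-S9 drops to a single bond. As drawn, from left to right, this step is a 1,3 shift of an aryl group from oxygen to sulfur in O-aryl thiono compounds.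

Heights and distances have to come from the calculation. In what comes, energies are given in electronic energy at B3LYP-D3(BJ)/def2-SVP in the gas phase and a barrier is counted from the minimum at the reactant end of the path, unless something else is named. Further, charges are IAO charges and bond orders are Wiberg bond orders in the IAO basis.

The atoms to watch are C7, O5 and S9. How far does S9 stand from C7 near the start of the stretch, and what does that position cost? Once 2% of the stretch of the path in which the bonds change lies behind, the electronic energy at B3LYP-D3(BJ)/def2-SVP in the gas phase has come to 15.3 kcal/mol above the minimum at the reactant end of the path; C7-S9 measures 2.60 Å (bond order 0.07), C7-O5 measures 1.45 Å (0.90).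

C7 keeps the attention, as the atom that changes its partner. Where on the way does the transition state lie? The transition state lies at 48% of the stretch of the path in which the bonds change. And how high does it stand? The calculation gives a barrier of 38.7 kcal/mol above the minimum at the reactant end of the path, in electronic energy at B3LYP-D3(BJ)/def2-SVP in the gas phase. A second level of theory gives a barrier of 39.9 kcal/mol above the minimum at the reactant end of the path, in electronic energy at ωB97M-V/def2-TZVP//B3LYP-D3(BJ)/def2-SVP in the gas phase.

A sceptic asks what a place on the way is worth. Is the per cent of the stretch also the measure of how far the bonds have changed at the transition state? At the transition state the two forming and breaking bonds stand, on average, at 53% of their change in bond order; under 40% counts as early and over 60% as late, so it is central; the per cent of the stretch measures something else, the place on the way. Along the path the bonds change in one stage.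

Back to C7, O5 and S9. How long are C7-S9 and C7-O5 beyond the transition state, and how high does the energy still stand there? Once 75% of the stretch of the path in which the bonds change lies behind, the electronic energy at B3LYP-D3(BJ)/def2-SVP in the gas phase has come to 27.1 kcal/mol above the minimum at the reactant end of the path; C7-S9 measures 2.11 Å (bond order 0.85), C7-O5 measures 2.10 Å (0.12).

From the point at 75% of that stretch the energy has 40.2 kcal/mol yet to fall to the minimum at the product end of the path. The step has a -13.1 kcal/mol reaction energy between the minima at the two ends of the path, in electronic energy at B3LYP-D3(BJ)/def2-SVP in the gas phase.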